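A: The forecaster had the two drawn structures, the list of bonds that change, the method and the medium. It had no number from any calculation. The reactant is `[H]/[N:5]=[C:9](\[C:3](N)=O)[CH:6]=[C:2](N)N`, the product `N[C:3](=O)[C:2](N)(N)[CH:6]=[C:9]=[NH:5]`.

B: What do the drawings alone say?

A: C3 is the amide carbon. In the reactant it is bonded to the imine carbon C9. In the product it is bonded to C2, the carbon with the two amino groups. So C3-C2 forms and C3-C9 breaks. C6 sits between C9 and C2, so the reacting atoms C3, C9, C6 and C2 make a ring of four.

B: And how did the forecaster reason from there?

A: The forecaster pictured the amide carbon bridging both carbons at the saddle point. It reasoned that the amino groups would push electrons toward the amide carbon, and that the imine nitrogen could take up the pair left at the other side. The forecaster argued that such polarisation should ease the shift. It also expected the four-membered arrangement and the lost conjugation to keep the barrier large. The forecaster thought the product would lie above the reactant, so it expected a late transition state. It therefore guessed that the forming bond would be the shorter of the two.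

B: Then the geometry. How long are the two bonds to C3?

A: The calculation gives lengths of 2.49 Å for C3-C2 and 2.46 Å for C3-C9 at the transition state.

B: Lengths are one gauge. What about bond orders, and by which definition?

A: On the definition: the charges are IAO charges and the bond orders are of Wiberg's kind, in the IAO basis, at B3LYP-D3(BJ)/def2-SVP on the data set's geometries. The saddle point then shows a C3-C2 bond order of 0.17 at the transition state and a C3-C9 bond order of 0.23.

B: How far has each come?

A: On that question, C3-C2 has made 19% of its change in bond order, and C3-C9 has made 75% of its change in bond order. Comparing the two, at the transition state, C3-C2 is less advanced than C3-C9.

B: And the average?

A: The calculation finds that on average the two forming and breaking bonds stand at 47% of their change in bond order at the transition state.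

B: What of the chain beside them?

A: There the calculation gives a C9-C6 bond order of 1.64, a C9-N5 bond order of 1.92 and a C2-C6 bond order of 1.05.

B: Now the energies. Under which convention?

A: Here barriers are counted from the reactant as the data set optimised it on its own; unless something else is named they are given in electronic energy, in the gas phase, at B3LYP-D3/TZVP. The energies are the RGD1 data set's own, at B3LYP-D3/TZVP; the set assigned the saddle point to this reaction with a trained classifier and reports no path followed from it at a DFT level; bond orders and charges are ours, at B3LYP-D3(BJ)/def2-SVP on the data set's geometries.

B: How high is the barrier?

A: The calculation gives a barrier of 71.8 kcal/mol in electronic energy at B3LYP-D3/TZVP in the gas phase (above the reactant as the data set optimised it on its own).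

B: And the two sides against each other?

A: The calculation gives a reaction energy of 24.6 kcal/mol in electronic energy at B3LYP-D3/TZVP in the gas phase (between the molecules of the two sides, each as the data set optimised it on its own). For the way back it gives a 47.2 kcal/mol reverse barrier in electronic energy at B3LYP-D3/TZVP in the gas phase (above the product as the data set optimised it on its own).

B: Then the verdicts, item by item. The barrier?

A: On the barrier, the blind forecast of 40.0 kcal/mol for the barrier in electronic energy at B3LYP-D3/TZVP in the gas phase (above the reactant as the data set optimised it on its own) came out 31.8 kcal/mol too low.

B: The character of the transition state?

A: On its position, the blind forecast that the transition state would be late does not hold: the transition state is central.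

B: The new bond?

A: On its length, the blind forecast of 2.05 Å for C3-C2 at the transition state came out 0.44 Å too short.

B: And the bond that breaks?

A: On its length, the forecast of 2.15 Å for C3-C9 came out 0.31 Å too short.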